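In `C=CC[N+:1](=[CH2:9])[O-:3].C=CC[CH:8]=[CH2:5]>>C=CC[N:1]1[CH2:9][C@H:8](CC=C)[CH2:5][O:3]1` the bonds to be made are C9-C8 and O3-C5. As drawn, from left to right, this step is a 1,3-dipolar cycloaddition of a nitrone to an alkene. Nothing has to be broken outright: C9-N1 drops to a single bond, and C8-C5 drops to a single bond. The nitrone `C=CC[N+:1](=[CH2:9])[O-:3]` has a formal positive charge on N1 and a formal negative charge on O3, which is bonded to N1. N1 also carries C9, a methylene end, and an allyl group. The other molecule, `C=CC[CH:8]=[CH2:5]`, is a hydrocarbon with two terminal double bonds joined through one methylene group. The double bond that reacts is C8-C5: C5 is a methylene end, and C8 holds one hydrogen and an allyl group. C9 bonds to the allyl-bearing C8, and O3 bonds to the methylene end C5. In the product `C=CC[C@@H:8]1[CH2:5][O:3][N:1](CC=C)[CH2:9]1` the atoms N1, C9, C8, C5 and O3 make a five-membered ring, and both formal charges are gone. N1 now has three single bonds, to O3, C9 and its allyl group, and C8 is a stereocentre. The barriers told here are electronic energies, all at B3LYP-D3(BJ)/def2-SVP; each barrier stands above the separated molecules; nothing was optimised in a solvent model: the gas-phase geometries are kept, and the energy in such a model is computed on them as they are. In a conductor-like polarizable continuum model of acetonitrile this step's barrier is 10.5 kcal/mol; in the SMD (solvation model based on density) continuum model of acetonitrile it is 9.8 kcal/mol: a change of -0.7 kcal/mol. Looking at all 513 counted steps of this class, the barrier shifts by a median of -0.6 kcal/mol, in eight of ten steps by -1.0 kcal/mol to -0.1 kcal/mol; this step belongs to those counted and lies within that span. Where a further step of this class comes in, the barrier in the SMD model of acetonitrile is estimated as the one in the conductor-like model of acetonitrile less 0.6 kcal/mol, plus or minus 0.5 kcal/mol, the span's greatest distance from the median; the margin is on the shift alone, not on how true either model is; with 0.5 kcal/mol of margin on 0.6 kcal/mol, eight cases of ten share the sign of the shift, while its size runs from -1.0 kcal/mol to -0.1 kcal/mol. On the present step 10.5 kcal/mol less 0.6 kcal/mol comes out at 9.9 kcal/mol, while the SMD model of acetonitrile gives 9.8 kcal/mol, a distance of 0.1 kcal/mol, inside the margin; the barrier in the conductor-like model of acetonitrile, left as it is, lies 0.7 kcal/mol from the value computed in the SMD model of acetonitrile.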